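Read the groups off the drawing before anything else: `Cl/[CH:2]=[CH:5]/[CH:6]=[CH2:8].O=C(C(F)(F)F)[C:9]1=[CH:1]CCC1>>O=C(C(F)(F)F)[C@@:9]12CCC[C@@H:1]1[C@@H:2](Cl)[CH:5]=[CH:6][CH2:8]2`. Here partner A is `[CH2:8]=[CH:6]/[CH:5]=[CH:2]/Cl`, which bears C2, C5, C6 and C8, and partner B is `O=C([C:9]1=[CH:1]CCC1)C(F)(F)F`, which bears C1 and C9. On partner A, C2 carries the chlorine and C8 is a methylene end. On partner B, C9 carries a carbonyl group that bears a trifluoromethyl group, and C1 carries one hydrogen. Partner B also contains a ring of five carbons. The step drawn here, read from left to right, is a Diels-Alder reaction. The group on the reacting carbon of the ring sits under the diene's two inner atoms, and the ring that holds the reacting double bond points away from them.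

Two bonds form, C8-C9 and C2-C1. C9-C1, C8-C6 and C5-C2 each drop to a single bond, and C6-C5 rises to a double bond. What has to be known next? Do the two new bonds close in one stage, or does an intermediate come between them? The path runs in one stage. How long are these bonds at the saddle point? The calculation finds C8-C9 at 2.45 Å and C2-C1 at 2.10 Å at the transition state. For a yardstick, the optimised product has a C8-C9 distance of 1.57 Å at the product end of the path and a C2-C1 distance of 1.54 Å.

Lengths are one measure, so how far has each bond come in bond order? Charges are IAO charges and bond orders are Wiberg bond orders in the IAO basis, at B3LYP-D3(BJ)/def2-SVP. The two forming bonds stand at a C8-C9 bond order of 0.25 at the transition state and a C2-C1 bond order of 0.44. C2-C1 is further along than C8-C9 at the transition state. Where does that place the saddle point between reactant and product? On average the two forming bonds stand at 35% of their change in bond order at the transition state, and this is an early transition state. Which partner gives electrons? Partner A has given up 0.10 e of charge at the transition state, and partner B has taken up 0.10 e of charge at the transition state.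

How high is the barrier? Energies are given in free energy (harmonic, 1 M) at B3LYP-D3(BJ)/def2-TZVP//B3LYP-D3(BJ)/def2-SVP in the gas phase and a barrier is counted from the separated molecules, unless something else is named. For this step the calculation gives a barrier of 29.8 kcal/mol above the separated molecules, in free energy (harmonic, 1 M) at B3LYP-D3(BJ)/def2-TZVP//B3LYP-D3(BJ)/def2-SVP in the gas phase. What does it cost, in electronic energy, to bend each partner into shape? The electronic distortion energy of partner B at B3LYP-D3(BJ)/def2-SVP in the gas phase, 12.2 kcal/mol, is smaller than that of partner A, 19.7 kcal/mol. Does the contact between the bent partners pay any of that back? The 19.7 kcal/mol of electronic energy to distort partner A, the 12.2 kcal/mol of electronic energy to distort partner B and the electronic interaction energy of -22.9 kcal/mol between them add up to the barrier of 9.0 kcal/mol in electronic energy above the separated molecules at B3LYP-D3(BJ)/def2-SVP in the gas phase. Where, finally, does the step end? It ends with a -10.6 kcal/mol reaction energy between the separate, relaxed molecules of the two sides, in free energy (harmonic, 1 M) at B3LYP-D3(BJ)/def2-TZVP//B3LYP-D3(BJ)/def2-SVP in the gas phase. For steps of this kind the more reliable ωB97M-V/def2-TZVP puts the reaction energy about 10 kcal/mol lower than B3LYP-D3(BJ)/def2-TZVP does, which would make it about -21 kcal/mol in free energy for this step.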